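`[H]/N=[CH:3]\[C@H:5](O)[C@@H:8](N)[OH:1]`

Which of the bonds C3-O1, C5-C3 and C8-O1 have to be made, and which broken, in `[H]/N=[CH:3]\[C@H:5](O)[C@@H:8](N)[OH:1]>>N/[CH:8]=[CH:5]/O.[H]/N=[CH:3]\[OH:1]`? A class here gathers steps in which the same bonds change; in this step a carbon-oxygen bond forms, a carbon-carbon bond breaks, a carbon-oxygen bond breaks and a carbon-carbon single bond becomes a double bond; its fellow members are steps that start from one molecule, from two public data sets, recomputed here. The sorting looks at the changing bonds and at which of them share an atom, at nothing beyond in the molecule; the members hold up to 10 non-hydrogen atoms.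

C3-O1 is the one bond that forms. C5-C3 and C8-O1 break, and C8-C5, drawn single in the reactant, rises to a double bond.

What is the reactant, and what sits at the reacting atoms? It is an open chain of three carbons, C3, C5 and C8. C3 is an imine carbon, with one hydrogen and a double bond to a nitrogen that carries its own hydrogen. C5, the middle carbon, bears a hydroxyl group and one hydrogen. C8, the far end of the chain, bears an amino group, one hydrogen and the hydroxyl oxygen O1.

Which atoms make up the saddle point's ring? O1, C3, C5 and C8 form a ring of four atoms there.

What comes out? The one molecule gives two. In `[H]/N=[CH:3]\[OH:1]`, C3 bears the imine nitrogen and the hydroxyl group of O1. In `N/[CH:8]=[CH:5]/O`, the new double bond joins C8, with its amino group, to C5, with its hydroxyl group.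

The geometries come from B3LYP-D3(BJ)/def2-SVP; the barriers, electronic energies in the gas phase, count from the minimum at the reactant end of the path.

From B3LYP/def2-SVP to B3LYP-D3(BJ)/def2-SVP this step's barrier goes from 57.7 kcal/mol to 57.4 kcal/mol: by -0.3 kcal/mol. For that change the class's median is -0.1 kcal/mol over 343 steps computed alike; eight of ten lie between -0.8 kcal/mol and +0.4 kcal/mol; this step lies inside that span. The class's median move is small, -0.1 kcal/mol, so it is the allowance that counts; for a next step computed alike expect the barrier at B3LYP-D3(BJ)/def2-SVP within 0.7 kcal/mol of its barrier at B3LYP/def2-SVP plus the class's median: it held in eight of ten or more of these steps. Taken as it is, this step's barrier at B3LYP/def2-SVP misses the one at B3LYP-D3(BJ)/def2-SVP by 0.3 kcal/mol; once the median is added the distance is 0.2 kcal/mol (the sum: 57.6 kcal/mol): within the allowance. This step belongs to the 343 steps counted.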